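`O=[C:4]=[C:7](F)F.COC(=O)OC[C:2]#[CH:8]`

Start with what has to be made and what has to give way. Two new bonds form, C7-C8 and C4-C2, and you can read both off the reaction as drawn: `O=[C:4]=[C:7](F)F.COC(=O)OC[C:2]#[CH:8]>>COC(=O)OC[C:2]1=[CH:8][C:7](F)(F)[C:4]1=O`. On the left stands `O=[C:4]=[C:7](F)F`, where C4 carries the oxygen and C7 carries both fluorines, with a double bond between the two carbons. Beside it stands `COC(=O)OC[C:2]#[CH:8]`, where C8 is the terminal carbon with its hydrogen and C2 carries the methylene group that links it to the carbonate. Now look at the right-hand side. The product `COC(=O)OC[C:2]1=[CH:8][C:7](F)(F)[C:4]1=O` holds a four-membered ring. Walk round it and you pass C2, C8, C7, C4 and come back to C2. So C7-C4 drops to a single bond, and C2-C8, a triple bond on the left, drops to a double bond. The oxygen stays on C4, and the two fluorines stay on C7. As drawn, from left to right, this step is a [2+2] cycloaddition of a ketene with an alkyne to a cyclobutenone.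

Before we walk the path, fix the conventions, because you will need them from here on. The setting, unless another is named: electronic energy, B3LYP-D3(BJ)/def2-SVP, the gas phase, with a barrier measured from the complex of the two partners. For every word on how far a bond has come, the bond orders are of Wiberg's kind, in the IAO basis and the charges are IAO charges.

You now have four carbons to keep your eye on: C2, C4, C7 and C8. Where on the path does the transition state lie? The transition state lies at 18% of the stretch of the path in which the bonds change. Go to that place and look at the atoms of C4-C2 and C7-C8: at 18% of the stretch of the path in which the bonds change, the electronic energy at B3LYP-D3(BJ)/def2-SVP in the gas phase is 13.0 kcal/mol above the complex of the two partners, with C7-C8 at 2.76 Å (bond order 0.11), C4-C2 at 1.95 Å (0.35).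

How high is the climb to that transition state? The calculation finds a barrier of 13.0 kcal/mol at B3LYP-D3(BJ)/def2-SVP in the gas phase, in electronic energy, above the complex of the two partners. Beside that number stands a barrier of 15.0 kcal/mol at ωB97M-V/def2-TZVP//B3LYP-D3(BJ)/def2-SVP in the gas phase, in electronic energy, above the complex of the two partners.

How far have the two new bonds come at the transition state? The two forming bonds have made 23% of their change in bond order at the transition state, on average: by that measure (under 40% early, over 60% late) it is early; where it lies on the way, in per cent of the stretch, is another measure. Which of them has come further there? C4-C2 is further along than C7-C8 at the transition state.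

And over the stretch you are following, do C7-C8 and C4-C2 change together or one after the other? Along the path C7-C8 lags behind C4-C2. Give each bond its marker on the path: C4-C2 reaches half of its change at 22% of the stretch of the path in which the bonds change, and C7-C8 reaches half of its change at 63% of that stretch. The path runs in two stages through a single transition state, with no minimum between them.

Stay with C7-C8 and look at the next place on the path: at 49% of the stretch of the path in which the bonds change, the electronic energy at B3LYP-D3(BJ)/def2-SVP in the gas phase is 6.9 kcal/mol above the complex of the two partners, with C7-C8 at 2.49 Å (bond order 0.36), C4-C2 at 1.56 Å (0.79). At 49% of that stretch the path is not yet at its end: the energy there lies 73.1 kcal/mol above the minimum at the product end of the path. For the whole step, you get a reaction energy of -66.2 kcal/mol at B3LYP-D3(BJ)/def2-SVP in the gas phase, in electronic energy, between the minima at the two ends of the path.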